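What has to be made and broken in `[H]/N=[C:4](/NN)[C:6](=[O:1])[NH:8]C>>[O+:1]#[C-:6].[H]/N=[C:4](/NN)[NH:8]C`, and what does the barrier of this step look like in two kinds of calculation?

Start with the bonds, by their labels. N8-C4 has to form, C6-C4 and N8-C6 have to break, and C6-O1 changes its order in the same step. That makes one bond made and two broken in a single step. By its class are meant the steps of two public data sets, computed anew, that share its pattern of bonds formed, broken and changed in order between the same elements.

Now look at what carries those bonds. There is one reactant, an open chain with no ring as drawn, and there are two products. At the centre of the reactant stand two carbons, C4 and C6, joined by the single bond C6-C4. C4 bears no hydrogen. Its other two neighbours are both nitrogens: an imine nitrogen, held by a double bond and carrying one hydrogen, and the inner nitrogen of a chain of two nitrogens that ends in an amino group. C6 is the carbon of an amide group and also bears no hydrogen. It holds O1 by a double bond and N8 by a single bond. O1 has no other neighbour. N8 carries one hydrogen and a methyl group, in the reactant and in the product alike.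

At the saddle point, C4, C6 and N8 form a three-membered ring, and C6-O1 lies outside it.

What is new in the products is this: C4 now bears N8, which gives it three nitrogen neighbours, and C6 has left with O1 as carbon monoxide, drawn with a triple bond C6-O1, a formal negative charge on C6 and a formal positive charge on O1.

Electronic energies in the gas phase, barriers from the minimum at the reactant end of the path; both levels on geometries from B3LYP-D3(BJ)/def2-SVP. The barrier of this step: 84.3 kcal/mol at M06-2X/def2-TZVP; 84.2 kcal/mol at ωB97M-V/def2-TZVP; the move, -0.1 kcal/mol. That move has a median of +0.1 kcal/mol in its class (58 steps computed alike) and runs from -0.9 kcal/mol to +0.8 kcal/mol in eight of ten: this step lies inside that span. A small median move, +0.1 kcal/mol: what counts on a next step of this class computed alike is the allowance, 1.0 kcal/mol around the barrier at M06-2X/def2-TZVP with the median added: it held in eight of ten or more of these steps. This step's own sum, 84.4 kcal/mol, misses its barrier at ωB97M-V/def2-TZVP by 0.2 kcal/mol: within the allowance; taken as it is, the barrier at M06-2X/def2-TZVP misses that at ωB97M-V/def2-TZVP by 0.1 kcal/mol; this step is itself among the 58 steps counted.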